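In `C[N+:6](=[CH2:3])[N-:5]C(=O)C(F)(F)F` the methylene carbon C3 is double-bonded to N6, which carries a methyl group and a formal positive charge; its neighbour N5 carries the formal negative charge and a trifluoroacetyl group. In `CC(=O)O[CH:7]=[CH2:2]` the double bond runs from C7, which bears the acetoxy group, to the unsubstituted methylene carbon C2. The reaction as drawn is `C[N+:6](=[CH2:3])[N-:5]C(=O)C(F)(F)F.CC(=O)O[CH:7]=[CH2:2]>>CC(=O)O[C@H:7]1[CH2:3][N:6](C)[N:5](C(=O)C(F)(F)F)[CH2:2]1`. The step drawn here, read from left to right, is a 1,3-dipolar cycloaddition of an azomethine imine to an alkene. Two bonds form, C3-C7 and N5-C2. C3-N6 drops to a single bond, and C7-C2 drops to a single bond. The product `CC(=O)O[C@H:7]1[CH2:3][N:6](C)[N:5](C(=O)C(F)(F)F)[CH2:2]1` is a five-membered ring of C7, C3, N6, N5 and C2, with the acetoxy group on C7, the methyl group on N6 and the trifluoroacetyl group on N5.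

The saddle point of this step and the minima on both sides were optimised at B3LYP-D3(BJ)/def2-SVP in the gas phase, and the saddle point has the exo shape, with acetoxy as the reference group. Every other level in this account is a single point on those geometries. How high is the barrier of this one saddle point at each level? What reaction energy belongs to each level? And how far does each barrier stand from the one at the level of the geometry?

The level is B3LYP-D3(BJ)/def2-SVP in the gas phase, the energies are given in electronic energy and a barrier is counted from the separated molecules, unless something else is named. Level after level on the same structures (the saddle point and the minima on both sides, from B3LYP-D3(BJ)/def2-SVP), the barrier in electronic energy above the separated molecules in the gas phase reads 6.2 kcal/mol at B3LYP-D3(BJ)/def2-SVP, 14.3 kcal/mol at B3LYP/6-31G(d), 10.9 kcal/mol at B3LYP-D3(BJ)/def2-TZVP, 9.9 kcal/mol at M06-2X/6-311+G(d,p), 11.0 kcal/mol at ωB97X-D/6-311+G(d,p) and 8.6 kcal/mol at ωB97X-D/def2-SVP.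

Now the reaction energies, taken between the reactants and the product. The geometry's own level delivers a -46.0 kcal/mol reaction energy at B3LYP-D3(BJ)/def2-SVP in the gas phase, in electronic energy, between the separate, relaxed molecules of the two sides. The single points on the same minima then supply a -38.1 kcal/mol reaction energy at B3LYP/6-31G(d)//B3LYP-D3(BJ)/def2-SVP in the gas phase, in electronic energy, between the separate, relaxed molecules of the two sides and a -37.1 kcal/mol reaction energy at B3LYP-D3(BJ)/def2-TZVP//B3LYP-D3(BJ)/def2-SVP in the gas phase, in electronic energy, between the separate, relaxed molecules of the two sides. The remaining single points come to a -47.6 kcal/mol reaction energy at M06-2X/6-311+G(d,p)//B3LYP-D3(BJ)/def2-SVP in the gas phase, in electronic energy, between the separate, relaxed molecules of the two sides, then a -48.1 kcal/mol reaction energy at ωB97X-D/6-311+G(d,p)//B3LYP-D3(BJ)/def2-SVP in the gas phase, in electronic energy, between the separate, relaxed molecules of the two sides and a -54.0 kcal/mol reaction energy at ωB97X-D/def2-SVP//B3LYP-D3(BJ)/def2-SVP in the gas phase, in electronic energy, between the separate, relaxed molecules of the two sides.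

The last question concerns the distance of each barrier from the value at the level of the geometry, with the single points in the same order as before. The series opens as follows: going from B3LYP-D3(BJ)/def2-SVP to B3LYP/6-31G(d)//B3LYP-D3(BJ)/def2-SVP, in electronic energy in the gas phase, raises the barrier, counted from the separated molecules, by 8.1 kcal/mol. With the basis set alone changed, going from B3LYP-D3(BJ)/def2-SVP to B3LYP-D3(BJ)/def2-TZVP//B3LYP-D3(BJ)/def2-SVP, in electronic energy in the gas phase, raises the barrier, counted from the separated molecules, by 4.7 kcal/mol. Then comes a change of both functional and basis set: going from B3LYP-D3(BJ)/def2-SVP to M06-2X/6-311+G(d,p)//B3LYP-D3(BJ)/def2-SVP, in electronic energy in the gas phase, raises the barrier, counted from the separated molecules, by 3.7 kcal/mol. For the next single point, going from B3LYP-D3(BJ)/def2-SVP to ωB97X-D/6-311+G(d,p)//B3LYP-D3(BJ)/def2-SVP, in electronic energy in the gas phase, raises the barrier, counted from the separated molecules, by 4.8 kcal/mol. Last in the series, going from B3LYP-D3(BJ)/def2-SVP to ωB97X-D/def2-SVP//B3LYP-D3(BJ)/def2-SVP, in electronic energy in the gas phase, raises the barrier, counted from the separated molecules, by 2.4 kcal/mol.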